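`C[Si](C)(C)[N:7]=[N+:9]=[N-:3].N#C[C:1]#[C:8]C#N`

A review of this case starts with the groups on the reacting atoms. A trimethylsilyl group sits on N7 of the azide, at one end of the chain of three nitrogens; N9 stands in the middle of that chain and N3 at its free end, bearing no group. A cyano group sits on each of the two alkyne carbons, C1 and C8, which are joined by a triple bond. The reaction as drawn is `C[Si](C)(C)[N:7]=[N+:9]=[N-:3].N#C[C:1]#[C:8]C#N>>C[Si](C)(C)[n:7]1[n:9][n:3][c:8](C#N)[c:1]1C#N`. The step drawn here, read from left to right, is a 1,3-dipolar cycloaddition of an azide to an alkyne.

Two bonds form, N7-C1 and N3-C8. The drawn product holds a five-membered ring of three nitrogens and two carbons. In that ring, C1 is bonded to N7 and C8, C8 is bonded to N3, and N9 lies between N7 and N3. The silyl group stays on N7, and each cyano group stays on its carbon. The azide as drawn carries a formal positive charge on N9 and a formal negative charge on N3, and the product as drawn carries no formal charges. The alkyne is symmetric as drawn, so C1 and C8 differ by their labels alone, and either way of joining the partners leads to the same drawn product.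

From here on, unless something else is named, barriers are counted from the complex of the two partners and given in electronic energy, in the gas phase, at B3LYP-D3(BJ)/def2-SVP. The bond orders are of Wiberg's kind, in the IAO basis. The path runs in one stage. The calculation has the reacting atoms at the transition state in a ring of five atoms.

Where does the transition state lie? The transition state lies at 38% of the stretch of the path in which the bonds change. And how far have the bond changes come there? Judged by how far the bond changes have come at the transition state, 24% on average (under 40% early, over 60% late), the transition state is early; the per cent of the stretch says where it lies on the way, which is another measure.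

How high is this saddle point? The climb comes out as a barrier of 18.1 kcal/mol above the complex of the two partners, in electronic energy at B3LYP-D3(BJ)/def2-SVP in the gas phase. Beside it stands a barrier of 19.8 kcal/mol above the complex of the two partners, in electronic energy at ωB97M-V/def2-TZVP//B3LYP-D3(BJ)/def2-SVP in the gas phase.

The bonds to look at on the saddle point are N7-C1 and N3-C8. 38% of the way along the stretch of the path in which the bonds change, the electronic energy at B3LYP-D3(BJ)/def2-SVP in the gas phase lies 18.1 kcal/mol above the complex of the two partners; N7-C1 measures 2.04 Å (bond order 0.35), N3-C8 measures 2.22 Å (0.28).

What do N7-C1 and N3-C8 measure at a point beyond the transition state? 99% of the way along the stretch of the path in which the bonds change, the electronic energy at B3LYP-D3(BJ)/def2-SVP in the gas phase lies 43.4 kcal/mol below the complex of the two partners; N7-C1 measures 1.43 Å (bond order 1.19), N3-C8 measures 1.47 Å (1.22). The point at 99% of that stretch is not the path's end: its energy stands 14.9 kcal/mol above the minimum at the product end of the path. The calculation gives a reaction energy that comes to -58.3 kcal/mol between the minima at the two ends of the path, in electronic energy at B3LYP-D3(BJ)/def2-SVP in the gas phase.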